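`[CH:8]#[N+:5][CH2-:4].Fc1ccc([C:1]#[CH:6])cc1>>Fc1ccc([C:1]2=[CH:6][CH:8]=[N:5][CH2:4]2)cc1`

`[CH:8]#[N+:5][CH2-:4].CC(C)(C)[C:1]#[CH:6]>>CC(C)(C)[C:1]1=[CH:6][CH:8]=[N:5][CH2:4]1`

As drawn, from left to right, either reaction is a 1,3-dipolar cycloaddition of a nitrile ylide to an alkyne.

The single change between the two structures is the group on C1: the 4-fluorophenyl member has a 4-fluorophenyl ring there, the tert-butyl member a tert-butyl group. The nitrile ylide is the same partner in both: a three-atom chain in which C8 carries one hydrogen and a triple bond to a positively charged N5, and N5 is bonded to C4, a methylene carbon with the negative charge. The other partner is a terminal alkyne, with C1 triple-bonded to C6 and a hydrogen on C6. In the 4-fluorophenyl member the fluorine stands on the ring carbon opposite the one bonded to C1; in the tert-butyl member a central carbon bonded to C1 carries three methyl groups. Two new bonds form, C8-C6 and C4-C1, and no bond breaks as drawn. C1 is an atom that gains a bond, and the changed group sits directly on it. Each product holds a five-membered ring. It runs C1, C6, C8, N5, C4 and back to C1, with a double bond between C1 and C6, another between C8 and N5, and the group on C1.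

A gap is called only where it is larger than 1.0 kcal/mol; electronic energy and the level B3LYP-D3(BJ)/def2-SVP apply to every barrier here; one set of geometries, from the gas phase, serves both media; either member's barrier starts from the separated molecules. In the gas phase the barrier is 6.4 kcal/mol for the 4-fluorophenyl member and 8.9 kcal/mol for the tert-butyl member; between the two lies a gap of 2.5 kcal/mol, the 4-fluorophenyl member being the lower. In a conductor-like polarizable continuum model of acetonitrile the calculation gives 8.4 kcal/mol for the 4-fluorophenyl member and 11.0 kcal/mol for the tert-butyl member; the 4-fluorophenyl member's is the lower by 2.6 kcal/mol. Set against the gas phase, the conductor-like model of acetonitrile moves the 4-fluorophenyl member's barrier by +2.0 kcal/mol and the tert-butyl member's by +2.1 kcal/mol; the tert-butyl member's barrier less the 4-fluorophenyl member's makes a gap of +2.5 kcal/mol before the change and of +2.6 kcal/mol after, a move of 0.1 kcal/mol. Among 164 counted pairs that 191 reactions of the class form, the sizes of the moves have these medians: 1.8 kcal/mol for a barrier, 0.5 kcal/mol for a gap; for eight of ten gaps the move is 0.9 kcal/mol or less; of the 113 pairs whose gap is called in the gas phase, the order in the conductor-like model of acetonitrile is the same in 104, the reverse in none and too close to call in 9; this pair is one of those counted. If a further pair of this class is in question, what the gap is in the gas phase serves as the estimate in the conductor-like model of acetonitrile, and eight of ten stay within 0.9 kcal/mol of that; a single barrier is another matter: its median move, 1.8 kcal/mol, is at least twice the gap's, 0.5 kcal/mol; what is counted is what the change of medium does to a pair's gap, not the error of the continuum model. The gap of this pair moves by 0.1 kcal/mol, which lies within the 0.9 kcal/mol that covers eight cases of ten; and the order stands: the lower barrier is the 4-fluorophenyl member's in the gas phase and in the conductor-like model of acetonitrile.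

How often such an estimate holds was counted on some computed cases of the class; for further cases it may hold less often.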